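Which number is the barrier of this step, when my notes give several for one saddle point?

Let us start with the bonds, and here is the step as drawn: `Cl/[CH:1]=[CH:5]/[CH:2]=[CH2:6].Fc1cc(F)cc(C[CH:8]=[O:3])c1>>Fc1cc(F)cc(C[C@H:8]2[C@H:1](Cl)[CH:5]=[CH:2][CH2:6][O:3]2)c1`. Two bonds form, C1-C8 and C6-O3. C8-O3 drops to a single bond. C1-C5 and C2-C6 each drop to a single bond, and C5-C2 rises to a double bond. The chlorine stands on C1, and C8 carries a methylene link to the difluorophenyl ring. The atoms O3, C6, C2, C5, C1 and C8 close a ring of six.

The step drawn here, read from left to right, is a hetero-Diels-Alder reaction of a diene with a heterodienophile.

Two things are open now. How high is the saddle point on this path? And what is that height counted in, and from where? One saddle point can carry several correct numbers, so we will take them in turn.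

Let us fix a convention: what follows is electronic energy at ωB97M-V/def2-TZVP on geometries from B3LYP-D3(BJ)/def2-SVP in the gas phase, with each barrier counted from the separated molecules, wherever nothing else is named. On that footing the step has a 23.6 kcal/mol barrier at ωB97M-V/def2-TZVP//B3LYP-D3(BJ)/def2-SVP in the gas phase, in electronic energy, above the separated molecules.

Now we go through the kinds of energy, one at a time. Zero-point energy is the vibrational energy that a molecule keeps even at absolute zero. With that term included, the step has a 26.0 kcal/mol barrier at ωB97M-V/def2-TZVP//B3LYP-D3(BJ)/def2-SVP in the gas phase, in electronic energy with zero-point energy, above the separated molecules. Enthalpy comes next, with a 24.9 kcal/mol barrier at ωB97M-V/def2-TZVP//B3LYP-D3(BJ)/def2-SVP in the gas phase, in enthalpy, above the separated molecules. For free energy, the harmonic treatment has a 40.5 kcal/mol barrier at ωB97M-V/def2-TZVP//B3LYP-D3(BJ)/def2-SVP in the gas phase, in free energy (harmonic, 1 atm), above the separated molecules. The treatment of the low modes is the next change, and here the step has a 41.1 kcal/mol barrier at ωB97M-V/def2-TZVP//B3LYP-D3(BJ)/def2-SVP in the gas phase, in free energy (low modes after Grimme, 1 atm), above the separated molecules. The standard state comes last, and the harmonic treatment now stands at a 38.6 kcal/mol barrier at ωB97M-V/def2-TZVP//B3LYP-D3(BJ)/def2-SVP in the gas phase, in free energy (harmonic, 1 M), above the separated molecules. The low modes after Grimme at that standard state come out as a 39.2 kcal/mol barrier at ωB97M-V/def2-TZVP//B3LYP-D3(BJ)/def2-SVP in the gas phase, in free energy (low modes after Grimme, 1 M), above the separated molecules.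

From where is the barrier counted? Counted from the complex of the two partners the barrier in electronic energy at B3LYP-D3(BJ)/def2-SVP in the gas phase is 5.9 kcal/mol higher than counted from the separated molecules. One caution: in a basis of this size each partner borrows the other's basis functions once the two are close, which lowers the complex and the transition state by a few kcal/mol against the separated molecules (basis-set superposition). Now let us return to the numbers we began with. The same saddle point also stands at a 27.2 kcal/mol barrier at ωB97M-V/def2-TZVP//B3LYP-D3(BJ)/def2-SVP in the gas phase, in electronic energy, above the complex of the two partners. For free energy with the Grimme low modes, the climb comes out as a 31.4 kcal/mol barrier at ωB97M-V/def2-TZVP//B3LYP-D3(BJ)/def2-SVP in the gas phase, in free energy (low modes after Grimme, 1 M), above the complex of the two partners.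

Where does the step lead? The step has a -24.7 kcal/mol reaction energy at B3LYP-D3(BJ)/def2-SVP in the gas phase, in electronic energy, between the minima at the two ends of the path. The path ends with a -27.2 kcal/mol reaction energy at ωB97M-V/def2-TZVP//B3LYP-D3(BJ)/def2-SVP in the gas phase, in electronic energy, between the minima at the two ends of the path.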